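Notes to self on this step, structures first. In `CCOc1cccc[n:6]1`, N6 is the ring nitrogen, and the ring carbon next to it carries the ethoxy group. The ring has six atoms. In `C=C[CH2:8][Cl:4]`, C8 is a methylene carbon bonded to Cl4 and to a vinyl group. The step as drawn: `CCOc1cccc[n:6]1.C=C[CH2:8][Cl:4]>>C=C[CH2:8][n+:6]1ccccc1OCC.[Cl-:4]`. N6-C8 forms and C8-Cl4 breaks. The left side is neutral; the right side has a cation, with the positive charge on N6, and a chloride anion. The ethoxy group stays on its carbon in `C=CC[n+]1ccccc1OCC`.

As drawn, from left to right, this step is a Menshutkin-type alkylation of an azine at nitrogen by an alkyl halide.

From the structures, one would expect N6 to attack C8 from the side opposite the chloride. The forecaster reasoned that the vinyl group would lower the barrier through conjugation at the reacting carbon. The ethoxy group should raise it, since that group would have to be turned aside as C8 came in. Chloride should be only a moderate leaving group, so the forecaster pictured the carbon-chlorine bond as not very far along when the new bond started to form. The forecaster assumed that a backside displacement would change both bonds in a single synchronous event, so the path should have one stage with no intermediate. The forecaster reasoned that the ion pair would lie above the neutral complex, so the transition state should be central.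

Now the calculation: what follows is electronic energy at B3LYP-D3(BJ)/ma-def2-SVP (with p functions on hydrogen) in a conductor-like polarizable continuum model of acetonitrile wherever nothing else is named, with each barrier counted from the complex of the two partners; the geometries were optimised in that medium too. Bond orders are Wiberg bond orders in the IAO basis.

What do N6-C8 and C8-Cl4 look like on the climb? At 24% of the stretch of the path in which the bonds change the electronic energy at B3LYP-D3(BJ)/ma-def2-SVP (with p functions on hydrogen) in a conductor-like polarizable continuum model of acetonitrile is 11.6 kcal/mol above the complex of the two partners, with N6-C8 at 2.46 Å (bond order 0.11), C8-Cl4 at 2.19 Å (0.63).

Where does the transition state lie? The transition state lies at 41% of the stretch of the path in which the bonds change. The blind forecast that the transition state would be central holds: judged by how far the bond changes have come, the transition state is central.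

How high is the barrier? The calculation gives a barrier in electronic energy above the complex of the two partners at B3LYP-D3(BJ)/ma-def2-SVP (with p functions on hydrogen) in a conductor-like polarizable continuum model of acetonitrile that comes to 13.6 kcal/mol. Beside it stands a barrier in electronic energy above the complex of the two partners at ωB97M-V/def2-TZVP//B3LYP-D3(BJ)/ma-def2-SVP (with p functions on hydrogen) in a conductor-like polarizable continuum model of acetonitrile that comes to 21.9 kcal/mol. On the height, the blind forecast of 23.0 kcal/mol for the barrier in electronic energy above the complex of the two partners at B3LYP-D3(BJ)/ma-def2-SVP (with p functions on hydrogen) in a conductor-like polarizable continuum model of acetonitrile lies 9.4 kcal/mol over the calculated value.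

Do N6-C8 and C8-Cl4 change together or one after the other? The blind forecast that the two bonds would change together along the path does not hold: along the path C8-Cl4 changes before N6-C8. C8-Cl4 is half changed at 37% of the stretch of the path in which the bonds change, while N6-C8 is half changed at 62% of that stretch. The blind forecast that the path would run in one stage holds: along the path the bonds change in one stage.

Back to N6-C8 and C8-Cl4 once more: at 99% of the stretch of the path in which the bonds change the electronic energy at B3LYP-D3(BJ)/ma-def2-SVP (with p functions on hydrogen) in a conductor-like polarizable continuum model of acetonitrile is 8.8 kcal/mol below the complex of the two partners, with N6-C8 at 1.62 Å (bond order 0.84), C8-Cl4 at 3.00 Å (0.03).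

The point at 99% of that stretch is not the path's end: its energy stands 11.6 kcal/mol above the minimum at the product end of the path. The calculation finds a reaction energy in electronic energy between the minima at the two ends of the path at B3LYP-D3(BJ)/ma-def2-SVP (with p functions on hydrogen) in a conductor-like polarizable continuum model of acetonitrile that comes to -20.4 kcal/mol. The blind forecast that the ion pair would lie above the neutral complex does not hold at this level. This step's reaction energy is better taken from ωB97M-V/def2-TZVP, which on the same geometries gives -12.8 kcal/mol.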